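What lay open to the forecaster was the drawn reaction with its changing bonds; every number of the calculation lay hidden. The reaction is `CCC[C:9]1=[C:7](Cl)[C@@H:4]2CC[C@H:1]1[C:3]2=[O:8]>>CCC[C:9]1=[CH:1]CC[CH:4]=[C:7]1Cl.[C-:3]#[O+:8]`. As drawn, from left to right, this step is a cheletropic loss of carbon monoxide from a cyclic ketone to a diene. In the reactant, C3 carries the carbonyl oxygen O8 and forms a one-atom bridge between C1 and C4. Another bridge is the alkene C7-C9, with chlorine on C7 and a propyl group on C9, and the remaining bridge is a saturated two-carbon chain. C4-C3 and C1-C3 break. C4-C7 and C9-C1 rise to double bonds, and C7-C9 drops to a single bond, which leaves a six-membered ring.

The forecaster reasoned that the alkene would take part in the transition state. It expected this help to keep the free-energy barrier well below that of a saturated analog. The forecaster expected both bonds to C3 to lengthen unequally. The forecaster reasoned that C1-C3 would be the more stretched bond because C1 stands next to the propyl-bearing C9. The forecaster argued that allylic character developing at C1 would be tolerated better on that side. The forecaster argued that the chlorine on C7 should disfavour electron depletion at C4, so C4-C3 would stay the shorter bond. The forecaster pictured a carbonyl group swinging away from one end while still held at the other. The forecaster expected diene character and the triple bond of carbon monoxide to be well developed while neither bond to C3 was gone; it inferred a central transition state.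

What follows is free energy (low modes after Grimme, 1 M) at ωB97M-V/def2-TZVP on geometries from B3LYP-D3(BJ)/def2-SVP in the gas phase wherever nothing else is named, with each barrier counted from the reactant at its lowest located minimum. The optimised saddle point has a single imaginary frequency of 487i cm-1. In the calculation the step carries a barrier in free energy (low modes after Grimme, 1 M) above the reactant at its lowest located minimum at ωB97M-V/def2-TZVP//B3LYP-D3(BJ)/def2-SVP in the gas phase that comes to 36.1 kcal/mol. The blind forecast of 26.0 kcal/mol for the barrier in free energy (low modes after Grimme, 1 M) above the reactant at its lowest located minimum at ωB97M-V/def2-TZVP//B3LYP-D3(BJ)/def2-SVP in the gas phase lies 10.1 kcal/mol under the calculated value. The overall step comes with a -4.2 kcal/mol reaction energy in free energy (low modes after Grimme, 1 M) between the separate, relaxed molecules of the two sides at ωB97M-V/def2-TZVP//B3LYP-D3(BJ)/def2-SVP in the gas phase.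

The bonds to C3 start from a C4-C3 distance of 1.55 Å at the reactant end of the path and a C1-C3 distance of 1.54 Å. The saddle-point geometry has a C4-C3 distance of 2.10 Å at the transition state. The forecast of 1.85 Å for C4-C3 is 0.25 Å shorter than the calculated value. The partner bond to the same carbon has a C1-C3 distance of 2.10 Å. The forecast of 2.15 Å for C1-C3 is 0.05 Å longer than the calculated value and counts as a hit.

How far have the bonds come at this point? By bond order is meant the Wiberg bond order in the IAO basis, by charge the IAO charge, at B3LYP-D3(BJ)/def2-SVP. The bond order of C4-C3 at the transition state, 0.40, and that of C1-C3, 0.40, are about the same, and at the transition state, C4-C3 and C1-C3 are about equally far along. Along the path the bonds change in one stage, and along the path C4-C3 and C1-C3 change together. Of the stretching of the two breaking bonds in the imaginary mode, C4-C3 makes up 49%. The bonds of the forming diene show C4-C7 with a bond order of 1.36 at the transition state, C9-C1 with a bond order of 1.36 and C7-C9 with a bond order of 1.35. The carbonyl unit has C3-O8 with a bond order of 2.22. Its carbon carries 0.40 e on C3 at the reactant end of the path and then 0.19 e on C3 at the transition state. The two breaking bonds have made 57% of their change in bond order on average. On the place of the saddle point along the path, the blind forecast that the transition state would be central holds: the saddle point is central.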